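The forecaster could see the two drawn structures, the list of bonds that change and the setting of the calculation; no length, bond order or energy was at hand. The reactant `N#C[C@H:7]1C[C@@H:4]2[N:6]1[CH2:1]2` holds a three-membered ring of C4, N6 and C1 that shares the C4-N6 edge with a four-membered ring made of C7, a methylene carbon, C4 and N6. A cyano group stands on C7. In the product `N#C[C@H:7]1C[C@H:4]1[N:6]=[CH2:1]` a three-membered carbon ring holds C7 and C4, and N6 carries a double bond to the methylene carbon C1. Between the two drawings C7-C4 forms, C4-C1 breaks, C7-N6 breaks, and C1-N6 rises to a double bond. The four reacting atoms make up a ring of four.

The forecaster reasoned that the cyano group would steady whatever radical or anionic character gathers at C7, and that C7-N6 should therefore loosen before the other bonds. It reasoned that the released C7 would swing toward C4, and that the distance to be closed should be short because the two atoms sit opposite each other in the four-membered ring. The forecaster pictured C4-C1 as clearly stretched at the transition state, and the new bond C7-C4 was expected to be only partly made there. The forecaster judged the transition state to be central, since one bond should be almost cut while the new ring bond would remain long. On the barrier, the forecaster argued that cutting a carbon-nitrogen bond of a plain amine should be costly, but that the opening of the small rings and the cyano group would keep the cost below that of an ordinary homolysis.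

The energies at ωB97X-D3/def2-TZVP are electronic energies in the gas phase, each side as the set optimised it: the energies and the saddle point come from the data set of Grambow, Pattanaik and Green, which checked that the motion of the imaginary mode fits the bonds that change and reports no path followed down from the saddle point. Ours, at B3LYP-D3(BJ)/def2-SVP on the set's geometries, are the bond orders (Wiberg, IAO basis), the IAO charges and any energy named at that level.

At the saddle point the calculation gives 1.67 Å for C7-C4 and 1.51 Å for C4-C1 and 2.15 Å for C7-N6 at the transition state. For reference, the same calculation has C4-C1 measuring 1.47 Å in the reactant and C7-N6 measuring 1.50 Å. In bond orders it gives a C7-N6 bond order of 0.23 at the transition state and a C4-C1 bond order of 0.87. On how far each bond has come: C7-N6 stands at 77% of its change in bond order, C7-C4 stands at 67% of its change in bond order, and C4-C1 stands at 14% of its change in bond order. Over all three, the three forming and breaking bonds have made 52% of their change in bond order on average. The vibrational analysis gives a single imaginary frequency of 404i cm-1.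

For the energies, the calculation gives a 73.0 kcal/mol barrier above the reactant. The two sides are separated by a -12.0 kcal/mol reaction energy. The back reaction meets a reverse barrier of 85.0 kcal/mol above the product.

The verdicts can now be taken item by item. On the position of the saddle point: the blind forecast that the transition state would be central holds: the saddle point is central. On the forming bond: the blind forecast of 2.05 Å for C7-C4 at the transition state is 0.38 Å longer than the calculated value. On the ring bond that breaks: the forecast of 1.95 Å for C4-C1 is 0.44 Å longer than the calculated value. On the height: the blind forecast of 31.0 kcal/mol for the barrier lies 42.0 kcal/mol under the calculated value.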